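A: `N1(C(N(c2c[c:3](c(C#N)nc2)[Cl:1])C(=O)C21CCC2)=S)c1ccc(OC2CCNCC2)cc1.Fc1cc[c:6]([O-:4])cc1>>c1c(cc[c:6](c1)[O:4][c:3]1cc(cnc1C#N)N1C(=O)C2(N(C1=S)c1ccc(OC3CCNCC3)cc1)CCC2)F.[Cl-:1]`. The forecaster thought that the cyano group next to C3 could carry negative charge in the developing adduct.

B: As drawn, the step is an attack of an anionic nucleophile at a halogen-bearing aromatic carbon. What about the ring nitrogen?

A: The forecaster judged it to sit meta to C3 and to be unable to accept that charge directly. The forecaster reasoned that the substituent with the thiocarbonyl group should help only inductively.

B: What did that suggest for the two bonds that change?

A: The forecaster expected a single transition state from this partial stabilisation. The forecaster pictured O4 substantially bonded to a pyramidalised C3. The forecaster reasoned that a delocalised and fairly soft phenoxide oxygen should give a somewhat product-like approach. The forecaster expected C3-Cl1 to be stretched but not fully broken. Chloride departure should gain from the charge flowing into the ring, and that gain should lengthen C3-Cl1 further.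

B: And the height of the barrier?

A: The forecaster argued that this large substrate should bind the anion strongly through ring hydrogens and the amine hydrogen. The forecaster reasoned that part of this binding should be given up as O4 moves onto C3. The forecaster judged that charge spread over the cyano-bearing ring should keep the barrier in check.

B: Now the calculation. What stands behind its numbers?

A: The source of the energies and coordinates is the neural network potential OrbMol v2. The measure is gas-phase electronic energy, from the partners' complex.

B: How high is the step?

A: This step has a barrier that comes to 22.8 kcal/mol. The blind forecast of 18.0 kcal/mol for the barrier lay 4.8 kcal/mol too low. The start is one located arrangement of the partners, in one conformer, which need not be the lowest.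

B: And the energy of the whole step?

A: The calculation adds a reaction energy of -23.9 kcal/mol between the minima at either end, with the products still together as one complex.

B: What about the bonding at the saddle point?

A: Bond orders (Wiberg) and charges were computed with GFN2-xTB. The optimised geometry carries a C3-O4 bond order of 0.48 at the transition state, a C3-Cl1 bond order of 0.91 and a C6-O4 bond order of 1.18.

B: Where does the charge go?

A: The 4-fluorophenoxide has given up electron density at the transition state, and the substrate has taken up electron density at the transition state.

B: Then the lengths. What of the new bond?

A: Computed geometries give C3-O4 of length 1.36 Å at the path's product end and C3-O4 at 1.80 Å at the saddle. The guess of 1.90 Å for C3-O4 was 0.10 Å too long.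

B: And the bond to chlorine?

A: The optimised structures have a C3-Cl1 distance of 1.73 Å in the path's first minimum and C3-Cl1 at 1.78 Å at the saddle point. The forecast of 2.10 Å for C3-Cl1 came out 0.32 Å too long. The potential imitates ωB97M-V with def2-TZVPD. To match DFT on similar steps, the energy of the saddle point was lowered by three tenths of a kcal/mol.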